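Which bonds does the step `F[C:6]F.C1CC[C:9](C2CC2)=[CH:5]C1>>F[C:6]1(F)[C@@H:5]2CCCC[C@:9]12C1CC1` make, which does it change, and what does the calculation give for it?

Two fluorine atoms are the only substituents on C6 of the carbene `F[C:6]F`. A cyclopropyl group sits on C9 of the cyclohexene `C1CC[C:9](C2CC2)=[CH:5]C1`, and one hydrogen sits on C5, the other end of its double bond; each of these two carbons has a ring methylene as its remaining neighbour. The step drawn here, read from left to right, is an addition of a singlet carbene to an alkene (cyclopropanation).

The product `F[C:6]1(F)[C@@H:5]2CCCC[C@:9]12C1CC1` is one molecule that holds all the atoms of both reactants. Two bonds are new on the product side, C6-C5 and C6-C9, and both end at the carbene carbon. No bond breaks. C5-C9 drops to a single bond, and it is the edge shared by the six-membered ring and a new three-membered ring made of C5, C6 and C9. C6 carries four substituents in the product: two fluorine atoms, C5 and C9. C9 has four carbon neighbours: C5, C6, a ring methylene and the attached cyclopropyl carbon. C5 has C6, C9, a ring methylene and its one hydrogen. Both C5 and C9 are drawn as stereocentres in the product, and the cyclopropyl group on C9 is a separate three-membered ring.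

Electronic energies in the gas phase are used throughout; each reaction energy is taken between the separate, relaxed molecules of the two sides; the geometries come from B3LYP-D3(BJ)/def2-SVP and stay the same at both levels. The reaction energy of this step is -50.2 kcal/mol at M06-2X/def2-TZVP, -47.4 kcal/mol at ωB97M-V/def2-TZVP: the reaction energy shifts by +2.8 kcal/mol. Within the class, over 134 counted steps, the same change of level shifts the reaction energy by +2.9 kcal/mol in the median, by +2.3 kcal/mol to +3.4 kcal/mol in eight of ten; this step, one of those counted, lies inside that span. For a further step of this class, its reaction energy at M06-2X/def2-TZVP plus 2.9 kcal/mol stands for the one at ωB97M-V/def2-TZVP, with a margin of 0.6 kcal/mol (how far that span reaches from its median); the margin tells how well the one level can stand in for the other in this class, not how accurate either is. This step by the rule: -50.2 kcal/mol plus 2.9 kcal/mol comes to -47.3 kcal/mol; the calculation at ωB97M-V/def2-TZVP has -47.4 kcal/mol, 0.1 kcal/mol away, inside the margin.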